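In `C[N:1]([CH:5]=[O:8])[SiH:3](C)C>>C/[N:1]=[CH:5]/[O:8][SiH:3](C)C`, Si3-O8 forms and Si3-N1 breaks. As drawn, from left to right, this step is a 1,3-shift of a silyl group from nitrogen to oxygen. The starting molecule is a formamide. N1 carries three groups: a methyl group, the formyl carbon C5 and the silyl group. C5 bears one hydrogen and is double-bonded to O8. Si3 bears one hydrogen and two methyl groups. N1 and O8 are both attached to C5, which puts the old and new sites of the silicon one atom apart. In the product, a silyl imidate, O8 bears Si3, and N1 now bears the methyl group and C5. N1-C5 rises to a double bond and C5-O8 drops to a single bond. Electronic energies in the gas phase, barriers from the reactant at its lowest located minimum; both levels on geometries from B3LYP-D3(BJ)/def2-SVP. This step's barrier is 20.0 kcal/mol at B3LYP-D3(BJ)/def2-SVP and 19.5 kcal/mol at B3LYP-D3(BJ)/def2-TZVP: it moves by -0.5 kcal/mol. The class's own record, 185 steps computed alike: a median move of -0.5 kcal/mol, eight of ten from -0.9 kcal/mol to -0.2 kcal/mol: this step lies inside that span. In eight of ten or more of these steps the class's median, added to the barrier at B3LYP-D3(BJ)/def2-SVP, gave the barrier at B3LYP-D3(BJ)/def2-TZVP to within 0.4 kcal/mol: on a next step of the class computed alike allow for that much. This step's own barriers, 20.0 kcal/mol at B3LYP-D3(BJ)/def2-SVP and 19.5 kcal/mol at B3LYP-D3(BJ)/def2-TZVP, differ by 0.5 kcal/mol; once the median is added the distance is 0.0 kcal/mol (the sum: 19.5 kcal/mol): within the allowance. The 185 steps counted include this step.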